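Across `CO/[C:9](=[N:7]\C)[N-:1][N+:8]#[C:2]c1cccc([N+](=O)[O-])c1>>CO[c:9]1[n:7](C)[c:2](-c2cccc([N+](=O)[O-])c2)[n:8][n:1]1` the one bond that has to be made is C2-N7, and the bonds to be broken are settled by a plain count of partners: every pair of atoms bonded in the reactant is still bonded in the product. The step drawn here, read from left to right, is a ring closure of an N-imidoyl nitrile imine to a 4H-1,2,4-triazole.

The reactant `C/[N:7]=[C:9](/[N-:1][N+:8]#[C:2]c1cccc([N+](=O)[O-])c1)OC` is an open chain, neutral overall, whose backbone runs through C2, N8, N1, C9 and N7. C2 stands at one end, carries a meta-nitrophenyl ring and is triply bonded to N8, which bears a formal positive charge. N8 is singly bonded to N1, which bears a formal negative charge, and N1 is singly bonded to C9. C9 carries a methoxy group and is doubly bonded to N7, the other end of the backbone, which carries a methyl group.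

The product `CO[c:9]1[n:1][n:8][c:2](-c2cccc([N+](=O)[O-])c2)[n:7]1C` is a five-membered ring of three nitrogens and two carbons. The new bond C2-N7 closes this ring by joining the two ends of the backbone. C2 is then bonded to the aryl ring, N8 and N7, while N7 is bonded to C2, C9 and its methyl carbon. The formal charges on N1 and N8 are gone from the drawing. In a Kekulé drawing of the product, C2-N8 is a double bond, where the reactant has a triple bond. C9-N7 drops to a single bond. N1-C9 rises to a double bond.

Each reaction energy is taken between the reactant and the product, each at its lowest located minimum; electronic energies in the gas phase are used throughout; the geometries come from B3LYP-D3(BJ)/def2-SVP and stay the same at both levels. This step's reaction energy reads -53.1 kcal/mol at B3LYP-D3(BJ)/def2-SVP and -60.6 kcal/mol at ωB97M-V/def2-TZVP: a shift of -7.5 kcal/mol. For this class (65 counted steps), the shift has a median of -7.5 kcal/mol, eight of ten from -8.4 kcal/mol to -6.3 kcal/mol; this step is among those counted and lies inside that span. On a further step of the class, the reaction energy at ωB97M-V/def2-TZVP is estimated as the one at B3LYP-D3(BJ)/def2-SVP less 7.5 kcal/mol, allowing 1.2 kcal/mol, that span's farthest reach from its median; such a margin covers the move from one level to the other and says nothing of the error left at the second. On this step -53.1 kcal/mol less 7.5 kcal/mol gives -60.6 kcal/mol, which is the value computed at ωB97M-V/def2-TZVP to the tenth; the rule aside, 7.5 kcal/mol separates the value at B3LYP-D3(BJ)/def2-SVP from the value at ωB97M-V/def2-TZVP.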